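Look at the step as drawn before you think about energies: `CO[C:8](=[CH2:1])[CH-:4][N+:3]#[C:9]c1cccc(F)c1>>CO[C:8]1=[CH:4][N:3]=[C:9](c2cccc(F)c2)[CH2:1]1`. What sits on the reacting atoms? C9 carries a phenyl ring with a fluorine on it and is triply bonded to N3, which bears the formal positive charge. C4 holds one hydrogen and the formal negative charge. C8 carries the methoxy group, and its double bond runs out to C1, a methylene end. The bond to make is C9-C1, and the product holds a five-membered ring. In the same step C8-C1 drops to a single bond, N3-C9 drops to a double bond and C4-C8 rises to a double bond. The step drawn here, read from left to right, is a 1,5-electrocyclisation of a C-vinyl nitrile ylide.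

So what do you want to know? How high is the barrier, and what becomes of that number when you change the kind of energy or the level of theory? And where does the step end?

You need a convention to start from: unless something else is named, an energy here is an electronic energy at ωB97M-V/def2-TZVP on geometries from B3LYP-D3(BJ)/def2-SVP in the gas phase and a barrier is counted from the reactant at its lowest located minimum. The closure of C9-C1 then has an 11.2 kcal/mol barrier in electronic energy above the reactant at its lowest located minimum at ωB97M-V/def2-TZVP//B3LYP-D3(BJ)/def2-SVP in the gas phase.

Now walk through the kinds of energy. Take the next kind along, and the step has a 10.8 kcal/mol barrier in electronic energy with zero-point energy above the reactant at its lowest located minimum at ωB97M-V/def2-TZVP//B3LYP-D3(BJ)/def2-SVP in the gas phase. What about enthalpy? The calculation finds a 10.3 kcal/mol barrier in enthalpy above the reactant at its lowest located minimum at ωB97M-V/def2-TZVP//B3LYP-D3(BJ)/def2-SVP in the gas phase. And free energy? The step shows an 11.9 kcal/mol barrier in free energy (harmonic, 1 atm) above the reactant at its lowest located minimum at ωB97M-V/def2-TZVP//B3LYP-D3(BJ)/def2-SVP in the gas phase.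

The treatment of low modes after Grimme gives each vibration an entropy between that of a harmonic oscillator and that of a free rotor, the closer to the rotor the softer the vibration, while zero-point energy and enthalpy stay harmonic. With that treatment the step shows an 11.5 kcal/mol barrier in free energy (low modes after Grimme, 1 atm) above the reactant at its lowest located minimum at ωB97M-V/def2-TZVP//B3LYP-D3(BJ)/def2-SVP in the gas phase.

And the standard state? The harmonic treatment gives an 11.9 kcal/mol barrier in free energy (harmonic, 1 M) above the reactant at its lowest located minimum at ωB97M-V/def2-TZVP//B3LYP-D3(BJ)/def2-SVP in the gas phase, and the treatment of low modes gives an 11.5 kcal/mol barrier in free energy (low modes after Grimme, 1 M) above the reactant at its lowest located minimum at ωB97M-V/def2-TZVP//B3LYP-D3(BJ)/def2-SVP in the gas phase.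

Now hold the structures still and swap the level of theory. Keeping the structures of the saddle point and of the minima on both sides as B3LYP-D3(BJ)/def2-SVP gave them, the barrier in electronic energy above the reactant at its lowest located minimum in the gas phase is 13.5 kcal/mol at B3LYP-D3(BJ)/def2-SVP, 13.2 kcal/mol at B3LYP/6-31G(d), 13.4 kcal/mol at ωB97X-D/def2-SVP and 11.2 kcal/mol at ωB97M-V/def2-TZVP. Measure each against the level that made the geometries. In one case, from B3LYP-D3(BJ)/def2-SVP to B3LYP/6-31G(d)//B3LYP-D3(BJ)/def2-SVP the barrier, counted from the reactant at its lowest located minimum, moves by 0.3 kcal/mol: the two values count as about the same; both barriers are in electronic energy in the gas phase. In the other, from B3LYP-D3(BJ)/def2-SVP to ωB97X-D/def2-SVP//B3LYP-D3(BJ)/def2-SVP the barrier, counted from the reactant at its lowest located minimum, moves by 0.1 kcal/mol: the two values count as about the same; both barriers are in electronic energy in the gas phase.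

Where does the step lead? The closure has a reaction energy that comes to -45.9 kcal/mol in electronic energy between the minima at the two ends of the path at ωB97M-V/def2-TZVP//B3LYP-D3(BJ)/def2-SVP in the gas phase. The geometry's own level shows a reaction energy that comes to -40.0 kcal/mol in electronic energy between the minima at the two ends of the path at B3LYP-D3(BJ)/def2-SVP in the gas phase.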